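`C/[N+:6]([CH2-:7])=[CH:1]/[C:3](C)=O.C[CH:9]=[CH2:8]>>C[N:6]1[CH2:7][CH2:8][C@H:9](C)[C@H:1]1[C:3](C)=O`

`C/[N+:6]([CH2-:7])=[CH:1]/[C:3](C)=O.FC(F)(F)[CH:9]=[CH2:8]>>C[N:6]1[CH2:7][CH2:8][C@H:9](C(F)(F)F)[C@H:1]1[C:3](C)=O`

The two reactions shown share their class: either one, taken from left to right as drawn, is a 1,3-dipolar cycloaddition of an azomethine ylide to an alkene.

The single change between the two structures is the group on C9: a methyl group in the methyl member, a trifluoromethyl group in the trifluoromethyl member. On the left-hand side of each reaction stand two molecules. One is the azomethine ylide, with a positive formal charge on N6, a negative formal charge on the methylene end C7, a double bond from N6 to C1, and an acetyl group attached to C1 through C3. The other is the alkene, with its double bond between C9 and C8. On the right-hand side stands one molecule, a five-membered ring with one nitrogen atom and no formal charges. In both members, the right-hand side has two bonds that the left-hand side lacks: C1-C9 and C7-C8. C9-C8 drops to a single bond. The double bond from N6 to C1 is gone as well, with a single bond in its place. On the left-hand side the changed group sits on an alkene carbon, an atom whose bonds change; on the right-hand side it sits on that atom as a ring carbon, bonded to C1 and C8.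

Both reaction energies are defined alike: the difference between the separate, relaxed molecules of the two sides, with the left-hand side subtracted; reaction energies are ranked with their signs, the more negative being the lower, and not ranked at 1.0 kcal/mol or less apart; neither the kind of energy nor the level changes: each number is an electronic reaction energy at B3LYP-D3(BJ)/def2-SVP; the same structures, those optimised in the gas phase, are used in both media.

In the gas phase the reaction energy of the methyl member is -51.2 kcal/mol and that of the trifluoromethyl member -54.6 kcal/mol; the trifluoromethyl member's reaction energy is the lower of the two, by 3.4 kcal/mol.

The reaction energies in a conductor-like polarizable continuum model of toluene are -48.9 kcal/mol (the methyl member) and -52.0 kcal/mol (the trifluoromethyl member); the difference comes to 3.1 kcal/mol, and the lower value belongs to the trifluoromethyl member.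

Subtracting the methyl member's reaction energy from the trifluoromethyl member's gives the energy of a formal exchange: the trifluoromethyl member's reaction forwards, the methyl member's backwards.

Putting the conductor-like model of toluene in place of the gas phase shifts the methyl member's reaction energy by +2.3 kcal/mol and the trifluoromethyl member's by +2.6 kcal/mol: the difference goes from -3.4 kcal/mol to -3.1 kcal/mol, a change of 0.3 kcal/mol.

For 381 pairs from 354 reactions of the class, by size, reaction energies shift by 2.3 kcal/mol in the median and differences change by 0.3 kcal/mol; eight in ten differences change by no more than 0.5 kcal/mol; a lower member is named in the gas phase in 298 pairs; in the conductor-like model of toluene that member stays lower in 288, gives way in none, and the call is too close in 10; this pair was itself counted.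

In the case of one more pair from this class, estimate the difference in the conductor-like model of toluene by the one in the gas phase; eight times out of ten the two lie within 0.5 kcal/mol; the lower member stays the lower in 288 of 298 pairs that can be ranked; single reaction energies are shifted at least twice as much, 2.3 kcal/mol against 0.3 kcal/mol in the median; the 0.5 kcal/mol reflects how the differences scatter, not how accurate the continuum model is.

In this pair the difference changes by 0.3 kcal/mol, within the rule's 0.5 kcal/mol; the trifluoromethyl member stays the lower member, in the gas phase and in the conductor-like model of toluene.

How often such an estimate holds was counted on some computed cases of the class; for further cases it may hold less often.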